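`CC(=O)/[CH:7]=[N+:8](/C)[O-:1].N#CC[CH:2]=[CH2:4]>>CC(=O)[C@@H:7]1[N:8](C)[O:1][CH2:4][C@@H:2]1CC#N`

`CC(=O)/[CH:7]=[N+:8](/C)[O-:1].CC(=O)O[CH:2]=[CH2:4]>>CC(=O)O[C@@H:2]1[C@H:7](C(C)=O)[N:8](C)[O:1][CH2:4]1`

As drawn, from left to right, either reaction is a 1,3-dipolar cycloaddition of a nitrone to an alkene.

One group separates the two reactions: on C2 of the alkene, the cyanomethyl member carries a cyanomethyl group, a methylene joined to a cyano group, and the acetoxy member carries an acetoxy group, joined to C2 through its ester oxygen. The rest of the two drawings is shared. The nitrone is the same molecule in both members: C7 bears a hydrogen and an acetyl group and is doubly bonded to N8, N8 bears a methyl group and a formal positive charge, and O1, singly bonded to N8, bears the formal negative charge. The alkene has C2 doubly bonded to C4, a terminal methylene carbon. In both members two bonds form, C7-C2 and O1-C4, while C7-N8 and C2-C4 each drop to a single bond. The varied group stands directly on a reacting atom: C2 gains a bond to C7 and keeps the group. Each product is a ring of five atoms, running N8, O1, C4, C2, C7, and it has no formal charges. N8 keeps its methyl group and C7 its acetyl group, and C2 holds the cyanomethyl group in one product and the acetoxy group in the other.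

Both members' barriers are counted from the separated molecules; no structure is optimised anew for either level: the geometries are those of B3LYP-D3(BJ)/def2-SVP; a gap is called only where it is larger than 1.0 kcal/mol; all barriers here are electronic energies in the gas phase.

At B3LYP-D3(BJ)/def2-SVP the calculation gives 9.6 kcal/mol for the cyanomethyl member and 8.4 kcal/mol for the acetoxy member: the acetoxy member has the lower barrier, by 1.2 kcal/mol.

At ωB97M-V/def2-TZVP, the cyanomethyl member has a barrier of 14.3 kcal/mol and the acetoxy member one of 13.6 kcal/mol; at 0.7 kcal/mol apart the two are too close to call.

The barriers move by +4.7 kcal/mol for the cyanomethyl member and by +5.2 kcal/mol for the acetoxy member between B3LYP-D3(BJ)/def2-SVP and ωB97M-V/def2-TZVP: the gap (the acetoxy member's barrier less the cyanomethyl member's) goes from -1.2 kcal/mol to -0.7 kcal/mol and so moves by 0.5 kcal/mol.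

Among 153 counted pairs that 197 reactions of the class form, the median size of a barrier's move is 5.3 kcal/mol, that of a gap's move 0.6 kcal/mol; 1.2 kcal/mol or less is the move of eight gaps in ten; of the 94 pairs whose gap is called at B3LYP-D3(BJ)/def2-SVP, the order at ωB97M-V/def2-TZVP is the same in 70, the reverse in none and too close to call in 24; the count takes in this pair too.

When a further pair of the class is taken up, the gap at ωB97M-V/def2-TZVP is estimated as the gap at B3LYP-D3(BJ)/def2-SVP, plus or minus 1.2 kcal/mol in eight cases of ten; against a gap's 0.6 kcal/mol, a barrier's own median move is 5.3 kcal/mol: twice as much or more; how true either level is lies outside these numbers.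

The gap of this pair moves by 0.5 kcal/mol, which lies within the 1.2 kcal/mol that covers eight cases of ten; the acetoxy member has the lower barrier at B3LYP-D3(BJ)/def2-SVP; at ωB97M-V/def2-TZVP the two are too close to call.

How often such an estimate holds was counted on some computed cases of the class; for further cases it may hold less often.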